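`c1(N(C(=O)C(F)(F)F)C[CH:6]=[CH2:9])c(ccc[c:5]1)Cc1n[nH]c(c2c1cccc2)=O`

How much does it cost the radical carbon C5 to reach C6? The reaction as drawn: `c1(N(C(=O)C(F)(F)F)C[CH:6]=[CH2:9])c(ccc[c:5]1)Cc1n[nH]c(c2c1cccc2)=O>>O=c1[nH]nc(c2c1cccc2)Cc1c2N(C[C@@H:6]([CH2:9])[c:5]2ccc1)C(C(F)(F)F)=O`

What happens here is a closure of a five-membered ring by an aryl radical on an allyl group.

Start with what the drawing gives. In the reactant, C5 is a carbon of the benzene ring and carries the unpaired electron. Its neighbour in that ring bears the nitrogen. The nitrogen holds a carbonyl group with a trifluoromethyl group on it, and also the allyl group, whose methylene is bonded to C6, with C6 double-bonded to the terminal carbon C9. One ring position further round stands a methylene linked to a fused bicyclic ring with two adjacent nitrogens.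

C6-C5 forms, and nothing breaks as drawn. C9-C6 turns into a single bond, and in the product the unpaired electron sits on C9. The drawn product has a new ring of five atoms, the nitrogen among them.

How far apart do C5 and C6 stand at the saddle point, and how does C9-C6 compare there with its length on either side? The optimised structure has C6-C5 of length 2.31 Å at the saddle and a C9-C6 distance of 1.34 Å in the transition structure. Set beside them is a C9-C6 distance of 1.32 Å in the path's first minimum. Completing the comparison are a C6-C5 distance of 1.52 Å at the product end and a C9-C6 distance of 1.48 Å in the path's last minimum.

That leaves the cost. For this question, the measure is gas-phase electronic energy, from the reactant-side minimum. OrbMol v2 (a neural network potential) produced both geometries and energies.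

How high is the climb? The calculation gives a 2.6 kcal/mol barrier. And where does the step finish? The answer is a -35.3 kcal/mol reaction energy, from one end of the path to the other. The path started from a single initial conformer. The potential was built to copy ωB97M-V in def2-TZVPD.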